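`C#C[C@H:6](CO)[C:8]#[N:4]`

C6-N4 has to form and C6-C8 has to break in this reaction: `C#C[C@H:6](CO)[C:8]#[N:4]>>C#C[C@H:6](CO)[N+:4]#[C-:8]`. Sorted by what happens to the bonds, this step stands with steps that start from one molecule, from two public data sets, recomputed at one level, in which likewise a carbon-nitrogen bond forms and a carbon-carbon bond breaks. For the class it counts which bonds change and which of them share an atom, nothing else in the molecule; no member has more than 10 non-hydrogen atoms. Note to self: start with the reactant. It is a small open-chain molecule of seven non-hydrogen atoms, with no ring anywhere in the drawing. C6 is the stereocentre and carries four different things: a hydrogen, an ethynyl group, a hydroxymethyl group and the cyano group. C8 is the carbon of that cyano group. It is bonded to C6 and triple-bonded to N4, and N4 is the terminal atom, bearing nothing else. Neither C8 nor N4 carries a formal charge in the reactant. C6-C8 breaks, which takes the cyano carbon off C6. C6-N4 forms, and this new bond goes to the other end of the same group, an atom with no bond to C6 in the reactant. C6 is the one atom common to both changes. In the product, an isocyanide, N4 bears a formal plus charge along with its triple bond to C8, and C8 is the terminal atom, with a formal minus charge. Reactant and product are isomers, each neutral overall. In this class one molecule passes through the saddle point; its barriers here are measured from the minimum at the reactant end of the path, at B3LYP-D3(BJ)/def2-SVP, gas phase, on that level's own geometries and harmonic frequencies. Vibrations keep half a quantum each even at absolute zero: the zero-point energy; its change on the way to the saddle point goes into the barrier. This step's barrier is 61.9 kcal/mol in electronic energy and 59.9 kcal/mol with zero-point energy: a correction of -2.0 kcal/mol. 250 steps of the class are counted: their median correction is -2.1 kcal/mol, and four of five run from -3.1 kcal/mol to -1.7 kcal/mol; this step's correction lies inside that range. The rule to carry over: electronic barrier less 2.1 kcal/mol gives the barrier with zero-point energy, within 1.0 kcal/mol for at least four in five counted steps. Tried on this step: 61.9 kcal/mol with 2.1 kcal/mol taken off comes to 59.8 kcal/mol; the calculation gives 59.9 kcal/mol: 0.1 kcal/mol off, inside the margin.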